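Student: how does `C[C@H](C#N)[C@H](O)C=O` come apart into an enol and a cyanoaldehyde, and what does that cost?

Start with what the drawing shows. With labels the reactant is `C[C@H:5]([C:6]#N)[C@H:7](O)[CH:4]=O`. C5 carries a methyl group and the cyano group, whose carbon is C6. C5 is bonded to C7, which carries the hydroxyl group. C7 in turn is bonded to C4, the carbon of the aldehyde group. The products are `C/[CH:5]=[CH:7]/O` and `N#[C:6][CH:4]=O`. Comparing the two sides tells you which bonds must change. C5-C6 breaks and C7-C4 breaks. C4-C6 forms, so the cyano carbon ends up on the aldehyde carbon. C7-C5 rises to a double bond, which gives the enol with its methyl and hydroxyl groups at the two ends. The reacting atoms C5, C7, C4 and C6 form a ring of four atoms at the transition state.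

What would somebody say who had only these structures? The forecaster reasoned that a four-centre shift of this kind should be costly. It thought that the substituents would soften the cost somewhat. The forecaster pictured the cyano carbon leaving C5 with anion-like character, and it thought that the aldehyde carbon would take it up. The forecaster concluded that C5-C6 would stretch while C6 comes toward C4, and that C7-C4 would let go only once the new bond is built. From this it expected the cleavage of C5-C6 to run ahead of the cleavage of C7-C4. It expected a late transition state, with the geometry already like the separating fragments. The forecaster argued that transfer and fragmentation would be distinct events over one saddle, so that the path should show two stages.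

Now follow the computed path. Two conventions come beforehand: the level is B3LYP-D3(BJ)/def2-SVP in the gas phase and the energies are given in electronic energy, unless something else is named; a barrier is counted from the minimum at the reactant end of the path. Also, the bond orders are of Wiberg's kind, in the IAO basis.

The top of the path is the place to look at all three forming or breaking sigma bonds of the ring side by side. There, 50% into the stretch of the path in which the bonds change, the electronic energy at B3LYP-D3(BJ)/def2-SVP in the gas phase stands at 74.6 kcal/mol above the minimum at the reactant end of the path; C4-C6 is 1.73 Å long (bond order 0.65), C7-C4 is 1.68 Å long (0.71), C5-C6 is 2.09 Å long (0.30). On the location of the saddle point, the blind forecast that the transition state would be late does not hold: judged by how far the bond changes have come, the transition state is central.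

Which of the two breaking bonds goes ahead of the other? The forecast that C5-C6 would change before C7-C4 along the path holds: along the path C7-C4 lags behind C5-C6. The new bond can be set against the same breaking bond, and along the path C7-C4 lags behind C4-C6. Regarding the shape of the path, the blind forecast that the path would run in two stages does not hold: along the path the bonds change in one stage.

Next, go to the product end of the path and look at how the two fragments stand to each other. In the calculation, 97% into the stretch of the path in which the bonds change, the electronic energy at B3LYP-D3(BJ)/def2-SVP in the gas phase stands at 39.7 kcal/mol above the minimum at the reactant end of the path; C4-C6 is 1.47 Å long (bond order 1.00), C7-C4 is 2.23 Å long (0.15), C5-C6 is 2.47 Å long (0.04).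

What remains is the height of the climb. The path's own level yields a 74.6 kcal/mol barrier in electronic energy above the minimum at the reactant end of the path at B3LYP-D3(BJ)/def2-SVP in the gas phase. A single-point energy on the same geometries gives a 78.8 kcal/mol barrier in electronic energy above the minimum at the reactant end of the path at ωB97M-V/def2-TZVP//B3LYP-D3(BJ)/def2-SVP in the gas phase. For the height, the blind forecast of 52.0 kcal/mol for the barrier in electronic energy above the minimum at the reactant end of the path at B3LYP-D3(BJ)/def2-SVP in the gas phase lies 22.6 kcal/mol under the calculated value.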